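You asked what this step does, and the place to begin is the bonds that change: `[CuH:4]<-1<-2(<-[P](C)(CCC[P]1(C)C)C)<-[CH:1]([C@@]1(C)O[C@@]([C@H](Br)CC1)(C)CC[C@H]1[C@]3(C)O[C@](CC3)(C)[C@@H]1C)=[CH2:3]2>>[Cu:4]<-1(<-[P](C)(CCC[P]1(C)C)C)[CH2:3][CH2:1][C@@]1(CC[C@H]([C@@](C)(O1)CC[C@@H]1[C@H]([C@]2(O[C@@]1(CC2)C)C)C)Br)C`. As drawn, C1-H4 forms, and Cu4-H4 and Cu4-C1 break. The step is the shift of a hydride from copper to the inner carbon of a bound alkene.

Now read what sits on the metal. Cu4 carries H4 as a hydride and grips the alkene C1-C3 side-on. At the start Cu4 holds bis(dimethylphosphino)propane, and both phosphorus atoms of that chain sit on the metal. C3 is the bare end of the alkene, with two hydrogens of its own. C1 bears one hydrogen and a six-membered oxygen ring, which carries a bromine and runs on through a chain to an oxygen-bridged bicyclic group. In the product drawing, Cu4 is bonded to C3, C1-C3 is a single bond, and the former H4 sits on C1, which turns the alkene into a copper alkyl.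

The drawing leaves some questions open. Which carbon of the alkene takes the hydride? The drawing fixed the direction of addition, the calculation did not choose it, and the direction with Cu4 on C1 is not told here. Could the hydride go for another part of the molecule instead? Whether the hydride would take another group of the molecule first was not examined. What spin state applies? All three points were calculated with paired spins, as a singlet.

The neural network potential OrbMol v2 provided both energies and geometries; the potential was trained to reproduce ωB97M-V/def2-TZVPD, and geometries and energies carry a correction from a small network, which learned at that level from related steps but from none that leave copper on the end carbon.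

Follow the moving atoms first. In the reactant form Cu4-H4 is 1.58 Å, at the saddle point 1.59 Å. Cu4-C1 passes from 2.21 Å in the reactant form to 2.11 Å at the transition state. At the saddle point C1-H4 measures 1.68 Å. C1-C3 goes from 1.36 Å in the reactant form to 1.42 Å in the transition structure. Bond lengths at the end are not given, as too few were checked.

Gas-phase electronic energy is meant, measured from the starting form.

The path from there crosses an 8.3 kcal/mol barrier.

One initial conformer stands behind the barrier.

The second minimum sits 14.6 kcal/mol below the first. One caution belongs to these energies: the electronic energies contain no zero-point energy, and a hydrogen moves in this step.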